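If you change one group on an alkyne carbon, what changes at the transition state of the ring closure? Let us read the reaction before we touch a number. Here it is for the difluoromethyl member: `CS(=O)(=O)[N:4]=[N+:8]=[N-:5].C[C:9]#[C:2]C(F)F>>CS(=O)(=O)[n:4]1[n:8][n:5][c:2](C(F)F)[c:9]1C`. On the left you see the sulfonyl azide `CS(=O)(=O)[N:4]=[N+:8]=[N-:5]`, a chain of three nitrogens, N4, N8 and N5, with the methylsulfonyl group on N4. Beside it stands the alkyne `C[C:9]#[C:2]C(F)F`, with C9 carrying a methyl group and C2 carrying the difluoromethyl group. What has to happen? Two bonds form, N4-C9 and N5-C2. The product `Cc1c(C(F)F)nnn1S(C)(=O)=O` has a five-membered ring.

Now make the one change. The isopropyl member has the alkyne `C[C:9]#[C:2]C(C)C`: the isopropyl group replaces difluoromethyl on C2, and the azide and the methyl group on C9 stay as they were. The change sits directly on an atom that gains a bond, and the other reacting carbon is its neighbour. That leaves three things open for you. Does the barrier move? Do the two new bonds stand at the same distances in the two transition states? Do the alkyne carbons carry the same charge there?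

Barrier first. Unless something else is named, barriers are counted from the complex of the two partners and given in electronic energy, in the gas phase, at ωB97M-V/def2-TZVP//B3LYP-D3(BJ)/def2-SVP. In the calculation, going from the difluoromethyl member to the isopropyl member raises the barrier in electronic energy above the complex of the two partners at ωB97M-V/def2-TZVP//B3LYP-D3(BJ)/def2-SVP in the gas phase by 1.4 kcal/mol, from 23.5 kcal/mol to 24.9 kcal/mol.

Now look inside each transition state. Bond orders are Wiberg bond orders in the IAO basis and charges are IAO charges, at B3LYP-D3(BJ)/def2-SVP. The transition state is early in both members. Start at C2, where the group stands, and with the bond that reaches it, N5-C2. Does that distance differ between the members? The two members are about the same in the N5-C2 distance, the charge on N4 and the charge on N5, all at the transition state. Then move across to the carbon bearing the methyl group. What about N4-C9, the other new bond? N4-C9 at the transition state of the isopropyl member, 2.32 Å, is longer than that bond at the transition state of the difluoromethyl member, 2.28 Å. You can also hold each member on its own and set its two new bonds side by side. N5-C2 at the transition state of the difluoromethyl member, 2.11 Å, is shorter than N4-C9, 2.28 Å. N5-C2 at the transition state of the isopropyl member, 2.11 Å, is shorter than N4-C9, 2.32 Å.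

Where does each path end? Both products carry the five-membered ring, and the group on C2 is the one difference between them. Comparing the ends of the paths, the reaction energy in electronic energy between the minima at the two ends of the path at ωB97M-V/def2-TZVP//B3LYP-D3(BJ)/def2-SVP in the gas phase for the isopropyl member, -58.4 kcal/mol, is higher than that for the difluoromethyl member, -63.1 kcal/mol.

Back to the alkyne carbons, where the new bonds are being made. Take C2, the carbon that carries the group: the charge on C2 at the transition state of the isopropyl member, -0.06 e, is more positive than that at the transition state of the difluoromethyl member, -0.12 e. Its neighbour, with the methyl group, comes next: the charge on C9 at the transition state of the difluoromethyl member, 0.07 e, is more positive than that at the transition state of the isopropyl member, 0.02 e. Does the charge on C9 go along with the barrier in this pair?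

In this pair the lower barrier in electronic energy above the complex of the two partners at ωB97M-V/def2-TZVP//B3LYP-D3(BJ)/def2-SVP in the gas phase goes with the more positive charge on C9 at the transition state.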